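`COC(=O)[C:4]1=[C:9](COC(C)=O)[N:3](C)[C:8](=[O:5])[C:7]1=[O:6]>>COC(=O)[C:4](/[C:9](COC(C)=O)=[N:3]/C)=[C:7]=[O:6].[C-:8]#[O+:5]`

`COC(=O)[C:4]1=[C:9](C(F)(F)F)[N:3](C)[C:8](=[O:5])[C:7]1=O>>COC(=O)[C:4](/[C:9](C(F)(F)F)=[N:3]/C)=[C:7]=O.[C-:8]#[O+:5]`

The two reactions shown share their class: either one, taken from left to right as drawn, is a loss of carbon monoxide from a pyrrole-2,3-dione to an imidoylketene.

One swap separates the two: C9 carries an acetoxymethyl group in the acetoxymethyl member and a trifluoromethyl group in the trifluoromethyl member. The rest of these notes reads the same for both members. Left-hand side: one molecule, a five-membered ring. Going round it: C4, C9, N3, C8, C7, with C4 joined back to C7 and double-bonded to C9, and with O5 on C8 as a carbonyl oxygen. Right-hand side: two molecules, the ring-free imidoylketene and carbon monoxide, the latter made up of C8 and O5. Gone on the right: N3-C8 and C8-C7, the two bonds that break. N3-C9 is single on the left and double on the right. C7-C4 is also single on the left and double on the right, and C7 is now the ketene carbon. C8-O5 is double on the left and triple on the right. C4-C9 drops to a single bond. The swapped group sits directly on C9 on both sides, and C9 is itself an atom whose bonds change, in N3-C9 and C4-C9. The two broken bonds lie further off: C9 is next to N3, an end of N3-C8, and C7, an end of C8-C7, is two bonds from C9 through C4.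

What is compared throughout is the reaction energy at B3LYP-D3(BJ)/def2-SVP in the gas phase; reaction energies are ranked with their signs, the more negative being the lower, and not ranked at 1.0 kcal/mol or less apart; right-hand side less left-hand side, taken between the separate, relaxed molecules of the two sides: that is either member's reaction energy; reactants and products keep the structures optimised at B3LYP-D3(BJ)/def2-SVP, where their harmonic frequencies are computed as well; the zero-point-corrected energy of a molecule is its electronic energy together with what its harmonic vibrations hold at absolute zero.

The reaction energies in electronic energy are 40.1 kcal/mol (the acetoxymethyl member) and 35.2 kcal/mol (the trifluoromethyl member); the difference comes to 4.9 kcal/mol, and the lower value belongs to the trifluoromethyl member.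

The acetoxymethyl member's reaction energy in the zero-point-corrected energy amounts to 35.4 kcal/mol, the trifluoromethyl member's to 30.6 kcal/mol, so that the trifluoromethyl member lies 4.8 kcal/mol lower.

The difference, the trifluoromethyl member's reaction energy less the acetoxymethyl member's, is what a formal exchange would cost or give: the trifluoromethyl member's reaction forwards together with the acetoxymethyl member's backwards.

The shifts from electronic energy to the zero-point-corrected energy are -4.7 kcal/mol (the acetoxymethyl member) and -4.6 kcal/mol (the trifluoromethyl member); the difference was -4.9 kcal/mol and becomes -4.8 kcal/mol: a change of 0.1 kcal/mol.

For this class the count runs over 252 pairs, which draw on 158 reactions: 0.1 kcal/mol is the median size of a difference's change, 4.8 kcal/mol that of a reaction energy's shift; in eight pairs out of ten the change is 0.2 kcal/mol or less; for the 196 pairs that can be ranked in electronic energy, the ranking in the zero-point-corrected energy is the same in 195, reversed in none and too close to call in 1; this pair was itself counted for the class.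

Given a further pair from this class, no correction is applied: the difference in electronic energy is taken over in the zero-point-corrected energy, and eight times out of ten that misses by 0.2 kcal/mol or less; in 195 of the 196 ranked pairs the lower member stays the same; a difference changes by 0.1 kcal/mol in the median, a reaction energy on its own shifts by 4.8 kcal/mol: at least twice as much; the counts compare one setting with the other and give no verdict on the harmonic treatment.

Carried over unchanged, this pair's difference would be off by 0.1 kcal/mol, within the 0.2 kcal/mol allowed; and the trifluoromethyl member keeps the lower reaction energy from electronic energy to the zero-point-corrected energy.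

How often such an estimate holds was counted on some computed cases of the class; for further cases it may hold less often.

The electronic reaction energies are better taken from ωB97M-V/def2-TZVP, which on the same geometries gives +28.8 kcal/mol for the acetoxymethyl member and +24.4 kcal/mol for the trifluoromethyl member.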